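The bonds that have to be made and broken stand in the labelled reaction `CC(C)c1cc[n:7]cc1.C[C:1](=[O:8])[O:9][OH:4]>>CC(C)c1cc[n+:7]([O-:4])cc1.C[C:1]([OH:8])=[O:9]`. As drawn, from left to right, this step is an oxidation of a pyridine at nitrogen to its N-oxide by a peracid. N7-O4 and H4-O8 form; O4-H4 and O4-O9 break. One molecule is a pyridine: a six-membered ring of five carbons and N7, with an isopropyl group on the ring carbon opposite N7. As drawn, N7 is bonded to two ring carbons and carries neither a hydrogen nor a formal charge. The other molecule is peracetic acid, in which a methyl group sits on C1, C1 is doubly bonded to O8 and singly bonded to O9, and the chain runs on from O9 to O4 to H4. O4 passes from O9 to N7, and H4 passes from O4 to O8. In the ring product, N7 bears a formal positive charge and O4, now bonded to N7 alone, a formal negative charge. In the other product, acetic acid, C1-O8 drops to a single bond and O8 carries the former H4, while O9-C1 rises to a double bond. The geometries are those optimised in the gas phase, and a solvent model enters by single-point energies on them; the level is B3LYP-D3(BJ)/def2-SVP throughout, and the kind of energy is electronic; barriers are heights above the separated molecules. This step's barrier is 11.6 kcal/mol in the gas phase and 6.3 kcal/mol in a conductor-like polarizable continuum model of acetonitrile: a change of -5.3 kcal/mol. Among the steps counted for the class, 56 in all, the median of the shifts is -4.6 kcal/mol, and -5.3 kcal/mol to -3.6 kcal/mol is the span of eight in ten; this step, itself counted, lies at the lower edge of that span. Turning to a further step of this class, the barrier in the conductor-like model of acetonitrile is estimated as the one in the gas phase less 4.6 kcal/mol; the margin that goes with the estimate is 1.0 kcal/mol (so far does the span reach from its median); that margin is on the change of medium alone. With this step's own numbers the rule reads 11.6 kcal/mol less 4.6 kcal/mol, or 7.0 kcal/mol; in the conductor-like model of acetonitrile the calculation finds 6.3 kcal/mol; the gap, 0.7 kcal/mol, lies inside the margin; without the 4.6 kcal/mol of the rule the gap is 5.3 kcal/mol.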